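The bonds to make and break can all be read off this drawing: `Clc1cccc(C[C:1]#[CH:7])c1.C[B:3](C)[Cl:4]>>C[B:3](C)/[C:1](Cc1cccc(Cl)c1)=[CH:7]\[Cl:4]`. C1-B3 forms and C7-Cl4 forms, while B3-Cl4 breaks. C1-C7 is a triple bond on the left and a double bond on the right. As drawn, from left to right, this step is a haloboration of an alkyne, boron and the halogen adding to one side over four centres.

Two small molecules stand on the left. One is a terminal alkyne: C7 carries the hydrogen, and C1 carries a methylene group that leads to a benzene ring with a chlorine at the meta position. The other has boron at its centre, with two methyl groups and Cl4 on B3. In the product, B3 and its two methyl groups sit on C1, the carbon with the methylene group, and Cl4 sits on C7, which keeps its hydrogen. The chlorine on the ring stays where it is in the drawing, and so do the methyl groups on boron.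

Anyone planning around a computed barrier wants plain answers. How high is the barrier for this step, and how far does that number differ from one level to another? What does the reaction energy come to at each of them?

The saddle point and the minima on both sides were optimised at B3LYP-D3(BJ)/def2-SVP, and every other level here is a single point on those structures. Here the level is B3LYP-D3(BJ)/def2-SVP in the gas phase, energies are told in electronic energy and a barrier is measured from the separated molecules, save where something else is named. The optimised structures give a barrier of 16.5 kcal/mol in electronic energy above the separated molecules at B3LYP-D3(BJ)/def2-SVP in the gas phase. The first single point brings a barrier of 23.1 kcal/mol in electronic energy above the separated molecules at B3LYP/6-31G(d)//B3LYP-D3(BJ)/def2-SVP in the gas phase. The second, on the same basis set, brings a barrier of 15.4 kcal/mol in electronic energy above the separated molecules at B3LYP-D3(BJ)/6-31G(d)//B3LYP-D3(BJ)/def2-SVP in the gas phase. The third single point, on the basis set of the optimisation, brings a barrier of 13.4 kcal/mol in electronic energy above the separated molecules at PBE0-D3(BJ)/def2-SVP//B3LYP-D3(BJ)/def2-SVP in the gas phase.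

Now the other end of the step, with the product set against the starting molecules. The optimised structures give a reaction energy that comes to -14.6 kcal/mol in electronic energy between the separate, relaxed molecules of the two sides at B3LYP-D3(BJ)/def2-SVP in the gas phase. The first single point has a reaction energy that comes to -7.9 kcal/mol in electronic energy between the separate, relaxed molecules of the two sides at B3LYP/6-31G(d)//B3LYP-D3(BJ)/def2-SVP in the gas phase. The second has a reaction energy that comes to -16.5 kcal/mol in electronic energy between the separate, relaxed molecules of the two sides at B3LYP-D3(BJ)/6-31G(d)//B3LYP-D3(BJ)/def2-SVP in the gas phase. The third has a reaction energy that comes to -17.5 kcal/mol in electronic energy between the separate, relaxed molecules of the two sides at PBE0-D3(BJ)/def2-SVP//B3LYP-D3(BJ)/def2-SVP in the gas phase.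

How far apart do the barriers for this one saddle point stand, level by level? Taking the single points in the same order, set against B3LYP-D3(BJ)/def2-SVP, B3LYP/6-31G(d)//B3LYP-D3(BJ)/def2-SVP raises the barrier, counted from the separated molecules, by 6.6 kcal/mol; both barriers are in electronic energy in the gas phase. For the second single point, set against B3LYP-D3(BJ)/def2-SVP, B3LYP-D3(BJ)/6-31G(d)//B3LYP-D3(BJ)/def2-SVP lowers the barrier, counted from the separated molecules, by 1.1 kcal/mol; both barriers are in electronic energy in the gas phase. For the third, set against B3LYP-D3(BJ)/def2-SVP, PBE0-D3(BJ)/def2-SVP//B3LYP-D3(BJ)/def2-SVP lowers the barrier, counted from the separated molecules, by 3.1 kcal/mol; both barriers are in electronic energy in the gas phase.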